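Let me work through this one slowly. The forecaster thought of a ketene adding across a neighbouring double bond inside one molecule. I check that against the drawing before I go on.

The reactant is `C/[CH:6]=[C:5]1\C[C:1](=[C:4]=O)O1`. It has a ring of four atoms: one oxygen, one methylene carbon, C1 and C5. Each of C1 and C5 is joined to both the oxygen and the methylene carbon. C1 carries the ketene carbon C4 outside the ring. C5 carries C6 outside the ring, and C6 bears a methyl group. The product is `C[CH:6]1[C:4](=O)[C:1]23C[C:5]21O3`. Two bonds form. C6-C4 closes between the two outer carbons. C1-C5 forms across the old ring. In the drawing C1-C4 drops to a single bond. C5-C6 drops to a single bond as well. The new ring of C6, C4, C1 and C5 holds the carbonyl group. The bond across the old ring leaves two rings of three atoms sharing one edge.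

Now the forecast, step by step. The forecaster judged the product to be very costly in energy. It reasoned that the step should therefore run strongly uphill. From that it expected a late transition state. It also expected a barrier above that of an unconstrained ketene addition.

Then the lengths. The forecaster reasoned that the central ketene carbon C4 would engage the alkene end C6 ahead of anything else. So it expected C6-C4 to be the more developed bond at the saddle point. For C1-C5 the forecaster argued that these two atoms should already be close across the small ring. It thought that little approach would be needed there. It expected the cost to lie in bending both carbons out of their flat arrangement and in puckering the ring. It guessed C1-C5 to be the longer of the two contacts.

That is the forecast. Now I take the calculation, one item at a time.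

I start with geometry. The reacting atoms form a ring of four atoms at the saddle point. The optimised saddle point has C1-C5 measuring 1.85 Å at the transition state. On this contact, the forecast of 2.02 Å for C1-C5 came out 0.17 Å too long. I commit to that and move to the outer bond. The same structure shows C6-C4 measuring 2.07 Å. The forecast of 1.90 Å for C6-C4 came out 0.17 Å too short.

Next question: how far have the bonds come? One convention to fix: by bond order is meant the Wiberg bond order in the IAO basis, by charge the IAO charge. In the calculation, C1-C5 has made 25% of its change in bond order at the transition state, and C6-C4 has made 41% of its change in bond order. For the pair, the two forming bonds have made 33% of their change in bond order on average. As to where the saddle point lies on the path, the blind forecast that the transition state would be late does not hold: this is an early transition state.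

What remains is the height. I fix the convention: energies are given in electronic energy at B3LYP-D3(BJ)/def2-SVP in the gas phase, unless something else is named, and a barrier is counted from the minimum at the reactant end of the path. The climb comes out as a barrier of 66.2 kcal/mol in electronic energy above the minimum at the reactant end of the path at B3LYP-D3(BJ)/def2-SVP in the gas phase. For the height, the blind forecast of 42.0 kcal/mol for the barrier in electronic energy above the minimum at the reactant end of the path at B3LYP-D3(BJ)/def2-SVP in the gas phase came out 24.2 kcal/mol too low.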